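A: Start at the reactant end, with every bond still as drawn. The reactant is `N[C:9]1=[C:8](O)C[C:5](=O)[C:3]1=O`, a five-membered carbon ring. C9 bears the amino group, C8 bears the hydroxyl group, and a methylene carbon joins C8 to C5. C5 and C3 are neighbouring carbonyl carbons, and C3 is bonded to C9, which completes the ring.

B: And the product?

A: It is `N[C:9](=[C:3]=O)[C@:8]1(O)C[C:5]1=O`. A three-membered ring now holds C8, the methylene carbon and C5. C3 has left the ring and sits at the centre of a ketene unit on C9.

B: Then name the bonds.

A: C5-C8 forms. C3-C5 breaks. In the drawings C3-C9 rises to a double bond, and C8-C9 drops to a single bond. The reacting atoms C3, C5, C8 and C9 make a ring of four atoms at the transition state.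

B: My questions, then. Where on the path does the transition state lie? Do the bonds change in one go or in separate stages? How high is the climb?

A: Two conventions are needed for that. Throughout, by bond order is meant the Wiberg bond order in the IAO basis. Also, energies are given in electronic energy at B3LYP-D3(BJ)/def2-SVP in the gas phase, unless something else is named, and a barrier is counted from the minimum at the reactant end of the path.

B: Take me to the middle of the stretch. What I want to see there is how C5 stands between its old partner C3 and its new partner C8.

A: In the calculation, at 50% of the stretch of the path in which the bonds change the electronic energy at B3LYP-D3(BJ)/def2-SVP in the gas phase is 77.1 kcal/mol above the minimum at the reactant end of the path, with C5-C8 at 1.83 Å (bond order 0.36), C3-C5 at 2.00 Å (0.47).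

B: C5 is held from both sides there. Where does each of these two bonds reach its midpoint?

A: For the breaking bond, C3-C5 is half changed at 52% of the stretch of the path in which the bonds change. For the forming bond, C5-C8 is half changed at 57% of that stretch.

B: And the shape of the whole change?

A: Along the path the bonds change in one stage.

B: Is the top of the path close by?

A: The computed path says that the transition state lies at 66% of the stretch of the path in which the bonds change. Judged by how far the bond changes have come, the transition state is late.

B: How high is it?

A: The path's own level yields a barrier of 81.6 kcal/mol in electronic energy above the minimum at the reactant end of the path at B3LYP-D3(BJ)/def2-SVP in the gas phase. A single-point energy on the same geometries yields a barrier of 84.0 kcal/mol in electronic energy above the minimum at the reactant end of the path at ωB97M-V/def2-TZVP//B3LYP-D3(BJ)/def2-SVP in the gas phase.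

B: Now go beyond the top, toward the product end. The things to look at are the distance between C3 and C5, the length of the new ring bond, and where the energy stands.

A: Close to the end of the stretch, at 96% of the stretch of the path in which the bonds change the electronic energy at B3LYP-D3(BJ)/def2-SVP in the gas phase is 73.5 kcal/mol above the minimum at the reactant end of the path, with C5-C8 at 1.56 Å (bond order 0.84), C3-C5 at 2.47 Å (0.04).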